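Question: what barrier does the step from `Br[c:7]1[cH:3][cH:4]o[cH:1]1` and `[CH2:9]=[CH:5][N+](=O)[O-]` to `O=[N+]([O-])[C@@H]1C[C@@H]2C=C(Br)[C@H]1O2` have at each of three levels of theory, and how far does the number differ from level to level?

Answer: in `Br[c:7]1[cH:3][cH:4]o[cH:1]1` the bromine sits on C7, a carbon of the five-membered ring that is bonded to C1 and C3. C1 and C4 are the two ring carbons attached to the oxygen, and C3 stands between C4 and C7. In `[CH2:9]=[CH:5][N+](=O)[O-]` the nitro group sits on C5, and C9 is the methylene end. The drawn product says which bonds must change. C4-C9 forms and C1-C5 forms, so the carbon with the nitro group ends up on C1, the neighbour of the carbon with the bromine. C3-C7 rises to a double bond, while C4-C3, C7-C1 and C9-C5 each drop to a single bond. In the drawn product the oxygen bridges C1 and C4, and the bromine stays on C7.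

As drawn, from left to right, this step is a Diels-Alder reaction.

At the saddle point the reacting atoms form a ring of six atoms, and its shape is endo. The saddle point and the minima on both sides were optimised at B3LYP-D3(BJ)/def2-SVP, and B3LYP-D3(BJ)/6-31G(d) and ωB97X-D/def2-SVP are single points on those geometries. What does each of the other two levels do to the barrier? How high is the barrier at each of the three? What reaction energy belongs to each?

The level is B3LYP-D3(BJ)/def2-SVP in the gas phase and the energies are given in electronic energy, unless something else is named; a barrier is counted from the separated molecules.

The basis set comes first.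
Set against B3LYP-D3(BJ)/def2-SVP, B3LYP-D3(BJ)/6-31G(d)//B3LYP-D3(BJ)/def2-SVP moves the barrier, counted from the separated molecules, by 0.8 kcal/mol, which counts as about the same, both in electronic energy in the gas phase.
The functional comes next, on the basis set of the geometry's own level.
Set against B3LYP-D3(BJ)/def2-SVP, ωB97X-D/def2-SVP//B3LYP-D3(BJ)/def2-SVP raises the barrier, counted from the separated molecules, by 3.0 kcal/mol, both in electronic energy in the gas phase.

Now the barriers themselves.
On the geometries optimised at B3LYP-D3(BJ)/def2-SVP, the saddle point's and those of the minima on both sides, the barrier in electronic energy above the separated molecules in the gas phase comes to 11.1 kcal/mol at B3LYP-D3(BJ)/def2-SVP, 10.4 kcal/mol at B3LYP-D3(BJ)/6-31G(d) and 14.1 kcal/mol at ωB97X-D/def2-SVP.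

The reaction energies remain, taken in the same order of levels.
The calculation finds a reaction energy in electronic energy between the separate, relaxed molecules of the two sides at B3LYP-D3(BJ)/def2-SVP in the gas phase that comes to -14.9 kcal/mol.
Next stands a reaction energy in electronic energy between the separate, relaxed molecules of the two sides at B3LYP-D3(BJ)/6-31G(d)//B3LYP-D3(BJ)/def2-SVP in the gas phase that comes to -16.7 kcal/mol.
The third entry is a reaction energy in electronic energy between the separate, relaxed molecules of the two sides at ωB97X-D/def2-SVP//B3LYP-D3(BJ)/def2-SVP in the gas phase that comes to -19.9 kcal/mol.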